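`[CH2:4]=[S+:6][O-:5].C/[CH:9]=[CH:1]\c1ccncc1`

The ring in which the bonds change has five atoms at the saddle point, C4, S6, O5, C1 and C9, and it belongs to the step `[CH2:4]=[S+:6][O-:5].C/[CH:9]=[CH:1]\c1ccncc1>>C[C@H:9]1[CH2:4][S:6][O:5][C@H:1]1c1ccncc1`. The transition state of this step is the endo one. One reactant, `[CH2:4]=[S+:6][O-:5]`, is a chain of three heavy atoms: the methylene carbon C4 is double-bonded to S6, which carries a formal positive charge, and S6 is bonded to O5, which carries a formal negative charge. The other reactant, `C/[CH:9]=[CH:1]\c1ccncc1`, is an alkene. Its double bond joins C9, which bears a methyl group, to C1, which bears a pyridine ring through the carbon opposite the ring nitrogen, and the methyl group and the pyridine ring are drawn cis. The two ends of the three-atom chain are C4 and O5. C4 bonds to C9 and O5 bonds to C1, so the methylene end meets the carbon with the methyl group and the oxygen meets the carbon with the pyridine ring. C4-C9 and O5-C1 are thus the two new bonds. C9-C1 drops to a single bond, and C4-S6 drops to a single bond. S6-O5 is drawn single on both sides of the arrow. The product `C[C@H:9]1[CH2:4][S:6][O:5][C@H:1]1c1ccncc1` is a five-membered ring of one sulfur, one oxygen and three carbons, linked in the order S6, O5, C1, C9, C4, and it is drawn with no formal charges. The methyl group stays on C9 and the pyridine ring stays on C1, and both of these carbons are drawn as stereocentres. No atom of the pyridine ring carries a label. How high does this saddle point stand?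

Each number in a solvent rests on single points at the gas-phase geometries, in electronic energy at B3LYP-D3(BJ)/def2-SVP, and is set against the gas phase; the barrier is counted from the complex of the two partners; up to 0.5 kcal/mol counts as about the same. The calculation gives a barrier of 16.6 kcal/mol in the gas phase for this step. Acetonitrile lowers the barrier by 1.6 kcal/mol in the conductor-like model and lowers it by 2.2 kcal/mol in SMD. Toluene lowers the barrier by 0.7 kcal/mol in the conductor-like model and lowers it by 1.1 kcal/mol in SMD. Of the two solvents in the conductor-like model, acetonitrile gives the lower barrier, by 0.9 kcal/mol. The charges are IAO charges. The labelled atoms are, as drawn, the methylene carbon C4, the sulfur S6 and the oxygen O5 of the first reactant and the alkene carbons C9 and C1 of the second, and at them C4-C9 and O5-C1 form while C4-S6 and C9-C1 drop to single bonds. The labelled atoms bear 0.48 e less charge, whatever its sign, at the transition state than at the reactant end of the path. Of every 100 steps computed alike whose labelled atoms bear over 0.10 e less charge, signs aside, at the transition state, acetonitrile in the conductor-like model lowers the barrier in 31, leaves it about the same in 35 and raises it in 34: this step is one of the 31 with the lower barrier; in SMD acetonitrile lowers this step's barrier. This step's gas-phase barrier is better taken from ωB97M-V/def2-TZVP, which on the same geometries gives 25.6 kcal/mol.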